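Read the groups off the drawing: `C[CH:8]=[N+:5]=[N-:7].C/[N:3]=[CH:6]/CC(F)(F)F>>C[C@H:8]1[N:5]=[N:7][N:3](C)[C@H:6]1CC(F)(F)F`. C8 carries a methyl group and one hydrogen, and is bonded to N5, which is bonded to the end nitrogen N7. On the other side, N3 carries a methyl group, and C6 carries one hydrogen and a methylene that holds a trifluoromethyl group. Partner A is `C[CH:8]=[N+:5]=[N-:7]`, which bears N5, N7 and C8, and partner B is `C/[N:3]=[CH:6]/CC(F)(F)F`, which bears N3 and C6. The step drawn here, read from left to right, is a 1,3-dipolar cycloaddition of a diazo compound to an imine.

Two bonds form, C8-C6 and N7-N3. C8-N5 drops to a single bond, and C6-N3 drops to a single bond too. The product is a ring of five atoms. The drawing leaves these questions open: what do the new bonds look like at the transition state, which partner gives electrons, what does it cost to bend each partner into shape, and how high is the climb?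

Take the distances across the new bonds. The optimised structure has 2.11 Å for C8-C6 and 2.19 Å for N7-N3 at the transition state. In the finished ring the same pairs of atoms stand at a C8-C6 distance of 1.55 Å at the product end of the path and an N7-N3 distance of 1.37 Å. Bond orders give a second ruler: by bond order is meant the Wiberg bond order in the IAO basis, by charge the IAO charge, at B3LYP-D3(BJ)/def2-SVP. The bond order of C8-C6 at the transition state, 0.44, is larger than that of N7-N3, 0.31. How far has each bond come by then? C8-C6 has made 45% of its change in bond order at the transition state, and N7-N3 has made 27% of its change in bond order. Where between reactant and product does the transition state lie? On average the two forming bonds stand at 36% of their change in bond order, and the transition state is early. Is there any stop on the way? The path has a single stage.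

Now the flow of electrons. Partner A has given up 0.16 e of charge at the transition state, and partner B has taken up 0.16 e of charge at the transition state.

For the energies, unless something else is named, an energy here is an enthalpy at ωB97M-V/def2-TZVP on geometries from B3LYP-D3(BJ)/def2-SVP in the gas phase, and a barrier is counted from the complex of the two partners. Bending comes at a price. The electronic distortion energy of partner A at B3LYP-D3(BJ)/def2-SVP in the gas phase, 22.4 kcal/mol, is larger than that of partner B, 11.7 kcal/mol. Against that cost stands an electronic interaction energy of -19.1 kcal/mol between the two distorted partners at the transition state at B3LYP-D3(BJ)/def2-SVP in the gas phase. The 22.4 kcal/mol of electronic energy to distort partner A, the 11.7 kcal/mol of electronic energy to distort partner B and the electronic interaction energy of -19.1 kcal/mol between them add up to the barrier of 15.0 kcal/mol in electronic energy above the separated molecules at B3LYP-D3(BJ)/def2-SVP in the gas phase. The climb itself comes out as a barrier of 21.1 kcal/mol in enthalpy above the complex of the two partners at ωB97M-V/def2-TZVP//B3LYP-D3(BJ)/def2-SVP in the gas phase. The step finishes with a -22.8 kcal/mol reaction energy in enthalpy between the minima at the two ends of the path at ωB97M-V/def2-TZVP//B3LYP-D3(BJ)/def2-SVP in the gas phase.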